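Start from the drawing. The diene `[CH2:6]=[CH:2][CH:7]=[CH2:9]` carries only hydrogens; its ends are the methylene carbons C6 and C9, and C2 and C7 sit in the middle. The other partner, `[CH2:5]=[C:1](Cl)C(=O)OC`, has an alkene made of C1 and C5. C1 bears a chlorine and the methyl ester group, while C5 is a plain methylene end. C6-C5 forms and C9-C1 forms, so a six-membered ring closes. C2-C7 rises to a double bond. C6-C2 drops to a single bond, C7-C9 drops to a single bond and C5-C1 drops to a single bond. The product `COC(=O)[C@:1]1(Cl)[CH2:9][CH:7]=[CH:2][CH2:6][CH2:5]1` keeps chlorine and ester on C1, now joined to four non-hydrogen atoms. The transition state is endo, with a ring of six reacting atoms.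

How high is the climb? The forecaster reasoned that the ester group makes the alkene electron-poor and should bring the barrier below that of an unsubstituted alkene. It thought that the extra chlorine on the fully substituted C1 would push the barrier slightly above that of a plain acrylate. For the reaction energy the forecaster argued that trading two pi bonds for two sigma bonds in a new ring should release a lot of energy, and that lost conjugation in both partners would trim it somewhat.

Convention for these notes: the level is ωB97M-V/def2-TZVP//B3LYP-D3(BJ)/def2-SVP in the gas phase and the energies are given in electronic energy, unless something else is named; a barrier is counted from the separated molecules. For this saddle point the calculation finds a barrier in electronic energy above the separated molecules at ωB97M-V/def2-TZVP//B3LYP-D3(BJ)/def2-SVP in the gas phase that comes to 17.2 kcal/mol. The blind forecast of 18.0 kcal/mol for the barrier in electronic energy above the separated molecules at ωB97M-V/def2-TZVP//B3LYP-D3(BJ)/def2-SVP in the gas phase came out 0.8 kcal/mol too high, which counts as a hit. The product side comes with a reaction energy of -49.5 kcal/mol in electronic energy between the separate, relaxed molecules of the two sides at ωB97M-V/def2-TZVP//B3LYP-D3(BJ)/def2-SVP in the gas phase. On that number, the blind forecast of -40.0 kcal/mol for the reaction energy in electronic energy between the separate, relaxed molecules of the two sides at ωB97M-V/def2-TZVP//B3LYP-D3(BJ)/def2-SVP in the gas phase came out 9.5 kcal/mol too high.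

Now the same saddle point in other kinds of energy. Step one: going from electronic energy to electronic energy with zero-point energy at B3LYP-D3(BJ)/def2-SVP in the gas phase raises the barrier, counted from the separated molecules, by 1.9 kcal/mol. For enthalpy, going from electronic energy to enthalpy at B3LYP-D3(BJ)/def2-SVP in the gas phase raises the barrier, counted from the separated molecules, by 1.1 kcal/mol. With the harmonic free energy I get a barrier in free energy (harmonic, 1 atm) above the separated molecules at ωB97M-V/def2-TZVP//B3LYP-D3(BJ)/def2-SVP in the gas phase that comes to 31.8 kcal/mol. Reminder on the low modes after Grimme: each vibration's entropy is placed between that of a harmonic oscillator and that of a free rotor, closer to the rotor the softer the vibration, while zero-point energy and enthalpy stay harmonic. That treatment yields a barrier in free energy (low modes after Grimme, 1 atm) above the separated molecules at ωB97M-V/def2-TZVP//B3LYP-D3(BJ)/def2-SVP in the gas phase that comes to 32.1 kcal/mol. Changing the standard state as well leaves a barrier in free energy (low modes after Grimme, 1 M) above the separated molecules at ωB97M-V/def2-TZVP//B3LYP-D3(BJ)/def2-SVP in the gas phase that comes to 30.2 kcal/mol.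

Then the starting point of the count. The two partners can form a complex, and from there the calculation has a barrier in electronic energy above the complex of the two partners at ωB97M-V/def2-TZVP//B3LYP-D3(BJ)/def2-SVP in the gas phase that comes to 18.8 kcal/mol. The free energy counted from that complex is a barrier in free energy (harmonic, 1 atm) above the complex of the two partners at ωB97M-V/def2-TZVP//B3LYP-D3(BJ)/def2-SVP in the gas phase that comes to 22.8 kcal/mol. At the level of the geometries, counted from the complex of the two partners the barrier in electronic energy at B3LYP-D3(BJ)/def2-SVP in the gas phase is 3.7 kcal/mol higher than counted from the separated molecules. Keep basis-set superposition in mind: with a double-zeta basis, partners that sit close use each other's basis functions, so the complex and the saddle point both come out a few kcal/mol too low relative to the separated molecules.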